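Let us start at the board by asking which groups sit on the reacting atoms of `Fc1ccc([C:2]#[N+:1][CH2-:3])cc1.COC[C:8]#[CH:5]>>COC[C:8]1=[CH:5][C:2](c2ccc(F)cc2)=[N:1][CH2:3]1`. C2 carries the para-fluorophenyl group. N1 stands between C2 and C3 with a formal positive charge, and C3 is a methylene end with a formal negative charge. On the other partner, C5 is the terminal alkyne carbon with its hydrogen, and C8 carries the methoxymethyl group. The new bonds we have to draw are C2-C5 and C3-C8. The product is a five-membered ring.

The step drawn here, read from left to right, is a 1,3-dipolar cycloaddition of a nitrile ylide to an alkyne.

What should we look for before any energies go up? The forecaster reasoned that the dipole should lie high in energy. The forecaster judged that its frontier gap to the alkyne should be small. The forecaster concluded that the climb on the electronic surface should be a low one. The forecaster reasoned that two new carbon-carbon sigma bonds should make the reaction energy strongly negative. The forecaster argued that turning a charge-separated dipole into a neutral ring should add to that.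

Now we fix our terms: the level is ωB97M-V/def2-TZVP//B3LYP-D3(BJ)/def2-SVP in the gas phase, the energies are given in electronic energy and a barrier is counted from the separated molecules, unless something else is named. The calculation gives a barrier of 7.2 kcal/mol above the separated molecules, in electronic energy at ωB97M-V/def2-TZVP//B3LYP-D3(BJ)/def2-SVP in the gas phase. The blind forecast of 6.0 kcal/mol for the barrier in electronic energy above the separated molecules at ωB97M-V/def2-TZVP//B3LYP-D3(BJ)/def2-SVP in the gas phase came out 1.2 kcal/mol too low, which counts as a hit.

Let us walk along the kinds of energy. Next on our ladder we write a barrier of 7.8 kcal/mol above the separated molecules, in electronic energy with zero-point energy at ωB97M-V/def2-TZVP//B3LYP-D3(BJ)/def2-SVP in the gas phase.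

The activation quantity we want next is the energy of the saddle point over the starting point once zero-point and thermal energy are counted at constant pressure.

For that quantity we write a barrier of 7.7 kcal/mol above the separated molecules, in enthalpy at ωB97M-V/def2-TZVP//B3LYP-D3(BJ)/def2-SVP in the gas phase. Free energy comes next, and the board carries a barrier of 18.9 kcal/mol above the separated molecules, in free energy (harmonic, 1 atm) at ωB97M-V/def2-TZVP//B3LYP-D3(BJ)/def2-SVP in the gas phase. Treating the low modes separately, we write a barrier of 20.6 kcal/mol above the separated molecules, in free energy (low modes after Grimme, 1 atm) at ωB97M-V/def2-TZVP//B3LYP-D3(BJ)/def2-SVP in the gas phase. Changing the standard state, we arrive at a barrier of 18.7 kcal/mol above the separated molecules, in free energy (low modes after Grimme, 1 M) at ωB97M-V/def2-TZVP//B3LYP-D3(BJ)/def2-SVP in the gas phase. The harmonic treatment at that standard state stands at a barrier of 17.0 kcal/mol above the separated molecules, in free energy (harmonic, 1 M) at ωB97M-V/def2-TZVP//B3LYP-D3(BJ)/def2-SVP in the gas phase.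

So far, every count has started at the separated molecules. What if we start where the two partners already sit together? From that zero we write a barrier of 10.7 kcal/mol above the complex of the two partners, in electronic energy at ωB97M-V/def2-TZVP//B3LYP-D3(BJ)/def2-SVP in the gas phase. The same zero, with Grimme's low modes, carries a barrier of 12.4 kcal/mol above the complex of the two partners, in free energy (low modes after Grimme, 1 M) at ωB97M-V/def2-TZVP//B3LYP-D3(BJ)/def2-SVP in the gas phase. Counted from the complex of the two partners the barrier in electronic energy at B3LYP-D3(BJ)/def2-SVP in the gas phase is 4.5 kcal/mol higher than counted from the separated molecules. The depth of the complex is no sharp number here: in a double-zeta basis close partners borrow each other's basis functions, and that lowers both the complex and the transition state by a few kcal/mol against the separated molecules.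

Where does the step lead? The geometry level gives a reaction energy of -90.2 kcal/mol between the minima at the two ends of the path, in electronic energy at B3LYP-D3(BJ)/def2-SVP in the gas phase. The path ends with a reaction energy of -93.7 kcal/mol between the minima at the two ends of the path, in electronic energy at ωB97M-V/def2-TZVP//B3LYP-D3(BJ)/def2-SVP in the gas phase. The relaxed molecules give a reaction energy of -97.7 kcal/mol between the separate, relaxed molecules of the two sides, in electronic energy at ωB97M-V/def2-TZVP//B3LYP-D3(BJ)/def2-SVP in the gas phase. The blind forecast of -68.0 kcal/mol for the reaction energy in electronic energy between the separate, relaxed molecules of the two sides at ωB97M-V/def2-TZVP//B3LYP-D3(BJ)/def2-SVP in the gas phase came out 29.7 kcal/mol too high.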